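The forecaster saw only the structures, the two bonds that change, the level and the medium, and it saw no number of the calculation. The step as drawn is `O=S(=O)(N)c1cc2c(s1)S([C@H](CC[N:7](CC(C)C)CCC[CH2:8][Br:1])CN2)(=O)=O>>C1C[N+:7]([CH2:8]C1)(CC[C@H]1S(=O)(=O)c2sc(S(=O)(N)=O)cc2NC1)CC(C)C.[Br-:1]`. The reaction is a cyclisation in which an amine drives out bromide from its own chain. N7 carries an isobutyl group, a two-carbon link to the sulfone ring, and a chain of four carbons with Br1 on its terminal carbon C8. N7-C8 forms and C8-Br1 breaks, so the product carries a positive charge and a new five-membered ring, with bromide as a separate anion.

The forecaster reasoned that a neutral molecule gives a cation and an anion here, so charge would separate. It argued that only the molecule itself could stabilise that separation in the gas phase. It expected that cost to raise the barrier. The forecaster thought the short tether would bend the attack away from a straight line at some small cost. It judged that the isobutyl group and the side chain would add a small penalty at the nitrogen. The sulfone was thought to lower the nitrogen's reactivity slightly. Against all this, the forecaster reasoned that the sulfone, the sulfonamide and the ring amine hydrogen could turn toward the departing bromide and give it some relief. It weighed these effects and settled on one figure for the barrier. The forecaster also reasoned that charge separation in the gas phase would demand a long stretch of the carbon-bromine bond. It expected the forming nitrogen-carbon bond to stay clearly longer than in the product.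

A neural network potential named OrbMol v2 supplied structures and energies. Counting starts at the minimum on the reactant side, in gas-phase free energy (298 K and 1 atm, Grimme's treatment of low modes).

For the whole step the calculation yields a reaction energy of -9.5 kcal/mol from the first minimum to the last, the products staying together as an ion pair. Its height comes next, with a barrier that comes to 16.3 kcal/mol. The blind forecast of 22.0 kcal/mol for the barrier lies 5.7 kcal/mol over the calculated value. The barrier rests on one initial conformer.

Now the new bond. The product has N7-C8 measuring 1.54 Å at the product end. The computed saddle point has N7-C8 at 2.14 Å in the transition structure. The forecast of 2.05 Å for N7-C8 is 0.09 Å shorter than the calculated value. Bond orders are Wiberg values, taken from GFN2-xTB. That same structure carries an N7-C8 bond order of 0.27 in the transition state.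

On the bromine side, the reactant has C8-Br1 at 1.97 Å at the reactant end of the path. The saddle point shows a C8-Br1 bond order of 0.59 at the saddle, beside C8-Br1 of length 2.45 Å in the transition state. The guess of 2.55 Å for C8-Br1 is 0.10 Å longer than the calculated value. The potential was built to copy ωB97M-V in def2-TZVPD.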